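`Fc1cccc([N:7]=[N+:1]=[N-:3])c1.C[C:8](CC#N)=[CH2:5]`

You need two new bonds in this step, N7-C5 and N3-C8, and the drawing shows where each one goes: `Fc1cccc([N:7]=[N+:1]=[N-:3])c1.C[C:8](CC#N)=[CH2:5]>>C[C@@:8]1(CC#N)[N:3]=[N:1][N:7](c2cccc(F)c2)[CH2:5]1`. Which bonds give way? None comes apart entirely, but C5-C8 drops to a single bond and N7-N1 drops to a single bond. Now look at the ends of the two molecules. C5 is the methylene end of the alkene, and C8 carries a methyl group and a methylene that bears the cyano group. N7 carries the fluorophenyl ring, and N3 is the terminal nitrogen of the azide. So C5 joins the nitrogen with the ring on it, C8 joins the terminal nitrogen, and the drawn product has a ring of five atoms: C8, N3, N1, N7 and C5.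

The step drawn here, read from left to right, is a 1,3-dipolar cycloaddition of an azide to an alkene.

At the saddle point the reacting atoms form a ring of five atoms. That saddle point and the minima on both sides were optimised at B3LYP-D3(BJ)/def2-SVP, and every other level you meet here is a single point on those geometries. What, then, are your questions? How high is the barrier at the geometry's own level, what energy separates the two sides, and what do the other levels give on those geometries?

For the energies, the setting, unless another is named: electronic energy, B3LYP-D3(BJ)/def2-SVP, the gas phase, with a barrier measured from the separated molecules. The optimised structures give a barrier that comes to 13.1 kcal/mol in electronic energy above the separated molecules at B3LYP-D3(BJ)/def2-SVP in the gas phase. Between the two sides you have a reaction energy of -29.7 kcal/mol in electronic energy between the separate, relaxed molecules of the two sides at B3LYP-D3(BJ)/def2-SVP in the gas phase.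

Next comes the same basis set with the dispersion term gone. The calculation now has a barrier that comes to 22.0 kcal/mol in electronic energy above the separated molecules at B3LYP/def2-SVP//B3LYP-D3(BJ)/def2-SVP in the gas phase. Beside it stands a reaction energy of -22.4 kcal/mol in electronic energy between the separate, relaxed molecules of the two sides at B3LYP/def2-SVP//B3LYP-D3(BJ)/def2-SVP in the gas phase. What does the dispersion term do to the barrier? At B3LYP-D3(BJ)/def2-SVP, in electronic energy, the D3(BJ) dispersion term lowers the barrier, counted from the separated molecules, by 8.9 kcal/mol.

Now the basis set changes. Here you get a barrier that comes to 20.4 kcal/mol in electronic energy above the separated molecules at B3LYP/6-31G(d)//B3LYP-D3(BJ)/def2-SVP in the gas phase. Alongside it comes a reaction energy of -24.0 kcal/mol in electronic energy between the separate, relaxed molecules of the two sides at B3LYP/6-31G(d)//B3LYP-D3(BJ)/def2-SVP in the gas phase. And against the geometry's own level? Set against B3LYP-D3(BJ)/def2-SVP, B3LYP/6-31G(d)//B3LYP-D3(BJ)/def2-SVP raises the barrier, counted from the separated molecules, by 7.3 kcal/mol; both barriers are in electronic energy in the gas phase.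

Last comes a different functional on that basis set. On the same geometries you get a barrier that comes to 16.5 kcal/mol in electronic energy above the separated molecules at M06-2X/6-31G(d)//B3LYP-D3(BJ)/def2-SVP in the gas phase. With it goes a reaction energy of -36.5 kcal/mol in electronic energy between the separate, relaxed molecules of the two sides at M06-2X/6-31G(d)//B3LYP-D3(BJ)/def2-SVP in the gas phase. Set against B3LYP-D3(BJ)/def2-SVP, M06-2X/6-31G(d)//B3LYP-D3(BJ)/def2-SVP raises the barrier, counted from the separated molecules, by 3.4 kcal/mol; both barriers are in electronic energy in the gas phase.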